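`C[CH:1](C)[C:3](=O)[NH:8]CN`

As drawn, the carbonyl carbon C3 of `C[CH:1](C)[C:3](=O)[NH:8]CN` has three neighbours: its oxygen, the methine carbon C1 and the amide nitrogen N8. C1 bears two methyl groups and a hydrogen of its own, and it is the central carbon of an isopropyl group on the acyl side of the amide. N8 bears a hydrogen, H8, and an aminomethyl group, whose methylene carbon carries a terminal primary amine. The molecule is a secondary amide of isobutyric acid, with the second nitrogen of the chain standing one carbon away from N8. None of the species drawn carries a formal charge. The step as drawn is `C[CH:1](C)[C:3](=O)[NH:8]CN>>C[CH2:1]C.NC[N:8]=[C:3]=O`, with one molecule on the left and two on the right. The steps of its class are taken from two public data sets and computed anew: those in which the same pattern of bonds between the same elements forms, breaks and changes in order.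

The changes all lie among C1, C3, N8 and H8. The N8-H8 bond breaks and the C1-H8 bond forms, which carries H8 from nitrogen to carbon. The C1-C3 bond breaks, which parts the isopropyl carbon from the carbonyl carbon. The N8-C3 bond rises to a double bond. The two methyl groups on C1, the hydrogen already on C1, the carbonyl oxygen, the methylene carbon and the terminal amine appear in the same connections on both sides of the arrow. What is new on the right is propane, `C[CH2:1]C`, in which C1 now bears two hydrogens, and the isocyanate `NC[N:8]=[C:3]=O`, in which C3 stands double-bonded to both N8 and its oxygen while N8 has lost its hydrogen. At the saddle point, C1, C3, N8 and H8 form a ring of four atoms.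

Barriers from the minimum at the reactant end of the path, in electronic energy, in the gas phase, on geometries optimised at B3LYP-D3(BJ)/def2-SVP. This step's barrier is 84.1 kcal/mol at B3LYP/def2-SVP and 84.1 kcal/mol at B3LYP-D3(BJ)/def2-SVP: it moves by 0.0 kcal/mol. The 175 steps of its class computed alike show 0.0 kcal/mol in the median for that change, eight of ten between -0.5 kcal/mol and +0.6 kcal/mol: this step lies inside that span. A small median move, 0.0 kcal/mol: what counts on a next step of this class computed alike is the allowance, 0.6 kcal/mol around the barrier at B3LYP/def2-SVP with the median added: it held in eight of ten or more of these steps. For this step too the sum came within the allowance: 84.1 kcal/mol, 0.0 kcal/mol from its barrier at B3LYP-D3(BJ)/def2-SVP; with nothing added the two barriers lie 0.0 kcal/mol apart; this step is one of the 175 steps counted.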